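`C[N:7]1[C:9](=[O:8])[C:3](=O)[CH:4]=[C:6]1c1c(F)c(F)c(F)c(F)c1F`

I start with the bonds that have to go, N7-C9 and C9-C3, and I read them off the reaction as drawn: `C[N:7]1[C:9](=[O:8])[C:3](=O)[CH:4]=[C:6]1c1c(F)c(F)c(F)c(F)c1F>>C/[N:7]=[C:6](\c1c(F)c(F)c(F)c(F)c1F)[CH:4]=[C:3]=O.[C-:9]#[O+:8]`.

Two bonds break, and I see no new bond between atoms that were apart. The ring has five atoms: N7, C9, C3, C4 and C6. N7 carries a methyl group. C6 carries the pentafluorophenyl ring. C9 stands between N7 and C3, so cutting both of its ring bonds frees C9 with O8 as carbon monoxide. What stays behind is an open chain. I now walk along that chain. N7-C6 rises to a double bond. C4-C6 drops to a single bond. C3-C4 rises to a double bond. C9-O8 rises to the triple bond of carbon monoxide. I have the whole change of bonds in front of me now.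

The step drawn here, read from left to right, is a loss of carbon monoxide from a pyrrole-2,3-dione to an imidoylketene.

The saddle point and the minima on both sides were optimised at B3LYP-D3(BJ)/def2-SVP. Every other level here is a single point on those structures. So I have three questions. How high is the saddle point? How far does that height differ from level to level? What does the reaction energy come to at each of them? I leave all three open and fix the convention. Barriers are counted from the reactant at its lowest located minimum; unless something else is named they are given in electronic energy, in the gas phase, at B3LYP-D3(BJ)/def2-SVP.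

I begin with the level that changes only the basis set. Going from B3LYP-D3(BJ)/def2-SVP to B3LYP-D3(BJ)/def2-TZVP//B3LYP-D3(BJ)/def2-SVP, in electronic energy in the gas phase, lowers the barrier, counted from the reactant at its lowest located minimum, by 4.9 kcal/mol.

Now I take a different functional, with two basis sets in turn. Going from B3LYP-D3(BJ)/def2-SVP to M06-2X/6-31G(d)//B3LYP-D3(BJ)/def2-SVP, in electronic energy in the gas phase, moves the barrier, counted from the reactant at its lowest located minimum, by 0.3 kcal/mol, which counts as about the same. Going from B3LYP-D3(BJ)/def2-SVP to M06-2X/def2-TZVP//B3LYP-D3(BJ)/def2-SVP, in electronic energy in the gas phase, lowers the barrier, counted from the reactant at its lowest located minimum, by 2.0 kcal/mol.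

Two further functionals remain, each with the basis set I just used. Going from B3LYP-D3(BJ)/def2-SVP to PBE0-D3(BJ)/def2-TZVP//B3LYP-D3(BJ)/def2-SVP, in electronic energy in the gas phase, raises the barrier, counted from the reactant at its lowest located minimum, by 3.0 kcal/mol. Going from B3LYP-D3(BJ)/def2-SVP to ωB97X-D/def2-TZVP//B3LYP-D3(BJ)/def2-SVP, in electronic energy in the gas phase, raises the barrier, counted from the reactant at its lowest located minimum, by 1.2 kcal/mol.

I have the shifts, so I turn to the barriers themselves, in the same order. Keeping the structures of the saddle point and of the minima on both sides as B3LYP-D3(BJ)/def2-SVP gave them, the barrier in electronic energy above the reactant at its lowest located minimum in the gas phase is 43.7 kcal/mol at B3LYP-D3(BJ)/def2-SVP, 38.8 kcal/mol at B3LYP-D3(BJ)/def2-TZVP, 44.0 kcal/mol at M06-2X/6-31G(d), 41.7 kcal/mol at M06-2X/def2-TZVP, 46.7 kcal/mol at PBE0-D3(BJ)/def2-TZVP and 44.9 kcal/mol at ωB97X-D/def2-TZVP.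

Now I look at the two ends of the step, with `CN1C(=O)C(=O)C=C1c1c(F)c(F)c(F)c(F)c1F` on one side and `C/N=C(/C=C=O)c1c(F)c(F)c(F)c(F)c1F` and `[C-]#[O+]` apart on the other. I write down a reaction energy of 38.6 kcal/mol in electronic energy between the separate, relaxed molecules of the two sides at B3LYP-D3(BJ)/def2-SVP in the gas phase, and beside it a reaction energy of 29.0 kcal/mol in electronic energy between the separate, relaxed molecules of the two sides at B3LYP-D3(BJ)/def2-TZVP//B3LYP-D3(BJ)/def2-SVP in the gas phase. Then I note a reaction energy of 33.9 kcal/mol in electronic energy between the separate, relaxed molecules of the two sides at M06-2X/6-31G(d)//B3LYP-D3(BJ)/def2-SVP in the gas phase and a reaction energy of 27.5 kcal/mol in electronic energy between the separate, relaxed molecules of the two sides at M06-2X/def2-TZVP//B3LYP-D3(BJ)/def2-SVP in the gas phase. My list closes with a reaction energy of 38.9 kcal/mol in electronic energy between the separate, relaxed molecules of the two sides at PBE0-D3(BJ)/def2-TZVP//B3LYP-D3(BJ)/def2-SVP in the gas phase and a reaction energy of 31.4 kcal/mol in electronic energy between the separate, relaxed molecules of the two sides at ωB97X-D/def2-TZVP//B3LYP-D3(BJ)/def2-SVP in the gas phase.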